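Bonds to make and break in `c1c[c:6]([N+:2]#[C-:7])ccc1C1CC1>>c1c[c:6]([C:7]#[N:2])ccc1C1CC1`: C6-C7 forms and C6-N2 breaks. The step drawn here, read from left to right, is a rearrangement of an isocyanide to a nitrile.

Left side first. The molecule `[C-:7]#[N+:2][c:6]1ccc(C2CC2)cc1` is an aryl isocyanide: a benzene ring with the isocyano group on C6 and a cyclopropyl group on the ring carbon para to C6. C6 is an aromatic carbon with two ring neighbours, and its third partner on this side is N2. Note the charges as drawn: N2 carries a formal positive charge and has two partners, C6 and C7, with a triple bond to C7. C7 carries a formal negative charge, and N2 is its one partner, which makes C7 the terminal atom of the group. Now the right side. The molecule `[N:2]#[C:7][c:6]1ccc(C2CC2)cc1` is an aryl nitrile, with the cyano group on C6. Here the third partner of C6 is C7. The cyano group is drawn with no formal charges: C7 has two partners, C6 and N2, with a triple bond to N2, and N2 is now the terminal atom, bonded to C7 alone.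

Reaction energies are differences between the reactant and the product, each at its lowest located minimum; electronic energies in the gas phase are used throughout; the geometries come from B3LYP-D3(BJ)/def2-SVP and stay the same at both levels. The reaction energy of this step is -19.6 kcal/mol at B3LYP-D3(BJ)/def2-SVP, -21.4 kcal/mol at B3LYP-D3(BJ)/def2-TZVP, a shift of -1.8 kcal/mol. Within the class, over 192 counted steps, the shift has a median of -1.6 kcal/mol, eight of ten from -1.7 kcal/mol to -1.3 kcal/mol; this step is among those counted and lies under that span. Given a further step of the class, its reaction energy at B3LYP-D3(BJ)/def2-SVP less 1.6 kcal/mol stands for the one at B3LYP-D3(BJ)/def2-TZVP, with a margin of 0.3 kcal/mol, as far as that span reaches from the median; that margin is on the change of level alone. For this step the rule yields -19.6 kcal/mol less 1.6 kcal/mol, that is -21.2 kcal/mol, against -21.4 kcal/mol at B3LYP-D3(BJ)/def2-TZVP; the difference, 0.2 kcal/mol, is inside the margin; since the margin is the span's longer side, a step beyond the end nearer the median can still lie inside it.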